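`C/[N+:10]([CH2-:8])=[CH:5]\[C:9](C)=[O:7].FC(F)(F)[C:6]#[CH:4]`

What does exchanging one group on the alkyne do to the barrier and to the transition state of its ring closure with `[CH2-]/[N+](C)=C/C(C)=O`?

The single change is the group on C6: trifluoromethyl in `C#CC(F)(F)F`, cyclopropyl in `C#CC1CC1`. The other partner is the same in both members. The two reactions as drawn are `C/[N+:10]([CH2-:8])=[CH:5]\[C:9](C)=[O:7].FC(F)(F)[C:6]#[CH:4]>>C[N:10]1[CH2:8][C:6](C(F)(F)F)=[CH:4][C@@H:5]1[C:9](C)=[O:7]` and `C/[N+:10]([CH2-:8])=[CH:5]\[C:9](C)=O.C1CC1[C:6]#[CH:4]>>C[N:10]1[CH2:8][C:6](C2CC2)=[CH:4][C@@H:5]1[C:9](C)=O`. Two new bonds must form: C8-C6 and C5-C4. As drawn, the triple bond C4-C6 ends as a double bond, and the double bond C5-N10 ends as a single bond. The products, `CC(=O)[C@H]1C=C(C(F)(F)F)CN1C` and `CC(=O)[C@H]1C=C(C2CC2)CN1C`, each hold a five-membered ring. The varied group therefore stands on an atom that gains a bond, and it is attached there in both the alkyne and the ring.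

Three questions are open. How high is the barrier in each member? How far has each new bond come at the transition state? Where does each step end?

Energies come in here, and unless something else is named, barriers are counted from the separated molecules and given in electronic energy, in the gas phase, at ωB97M-V/def2-TZVP//B3LYP-D3(BJ)/def2-SVP. For the exchange of the group on C6, going from the trifluoromethyl member to the cyclopropyl member raises the barrier in electronic energy above the separated molecules at ωB97M-V/def2-TZVP//B3LYP-D3(BJ)/def2-SVP in the gas phase by 7.6 kcal/mol, from -1.6 kcal/mol to 6.0 kcal/mol.

Now the transition states, where bond orders are Wiberg bond orders in the IAO basis, at B3LYP-D3(BJ)/def2-SVP. The bond to ask about at the start is the one on the changed atom: how far has C8-C6 come? The share of its change in bond order that C8-C6 has made at the transition state of the trifluoromethyl member, 20%, is smaller than that at the transition state of the cyclopropyl member, 27%. At the other end of the alkyne, the share of its change in bond order that C5-C4 has made at the transition state of the trifluoromethyl member, 19%, and that at the transition state of the cyclopropyl member, 23%, are about the same.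

How do the two new bonds stand against each other inside one member? C8-C6 and C5-C4 are about equally far along at the transition state of the trifluoromethyl member, and C8-C6 and C5-C4 are about equally far along at the transition state of the cyclopropyl member. The transition states show a synchronicity of 0.96 at the transition state of the trifluoromethyl member and a synchronicity of 0.91 at the transition state of the cyclopropyl member.

Where do the saddle points lie on the path? Seen over both new bonds, on average the two forming bonds stand at 20% of their change in bond order at the transition state of the trifluoromethyl member, and on average the two forming bonds stand at 25% of their change in bond order at the transition state of the cyclopropyl member. Placed on the path, the transition state is early in both members.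

Where does each step end? The reaction energy in electronic energy between the separate, relaxed molecules of the two sides at ωB97M-V/def2-TZVP//B3LYP-D3(BJ)/def2-SVP in the gas phase for the cyclopropyl member, -74.8 kcal/mol, is higher than that for the trifluoromethyl member, -82.7 kcal/mol.

For a second reading of the barriers, the barrier in electronic energy above the separated molecules at B3LYP-D3(BJ)/def2-SVP in the gas phase for the trifluoromethyl member, -4.4 kcal/mol, is lower than that for the cyclopropyl member, 3.4 kcal/mol.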